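What does this step do to its bonds, and what can I carry from its numbers to a further step of the same class?

Begin with the drawing, where the groups around the reacting atoms can be read: `COC(=O)[C:4]1=[C:8](OC(C)=O)[C@H:7]2O[C@@H:6]1[CH:2]=[CH:3]2>>COC(=O)[c:4]1[c:8](OC(C)=O)[cH:7]o[cH:6]1.[CH:3]#[CH:2]`. As drawn, from left to right, this step is a retro-Diels-Alder loss of an alkyne from a 7-oxanorbornadiene to a furan.

The reactant is bicyclic: a six-membered carbon ring spanned by a single oxygen bridge. That oxygen joins C6 to C7, each of which carries one hydrogen and is a stereocentre as drawn. C6 has C4 as its neighbour in the ring, and C4 bears the methyl ester group. C7 has C8 as its neighbour in the ring, and C8 bears the acetate group, attached through its oxygen. C4 and C8 are the ends of one double bond. C2 and C3, each with one hydrogen, are the ends of the other, and they form the two-carbon bridge that leaves.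

Two molecules stand on the product side. One is acetylene, made up of C2, C3 and their two hydrogens. The other is a furan, whose five-membered ring has four carbons and one oxygen, with the methyl ester and the acetate on adjacent ring carbons.

C7-C3 breaks, and C6-C2 breaks. C8-C4 drops to a single bond. C7-C8 rises to a double bond, and C4-C6 rises to a double bond. C2-C3 rises to a triple bond.

The two levels differ in how the energy is computed, not in the structures: the geometries are those of B3LYP-D3(BJ)/def2-SVP; all energies are electronic energies in the gas phase; each reaction energy is taken between the separate, relaxed molecules of the two sides. The reaction energy of this step is 18.2 kcal/mol at B3LYP-D3(BJ)/def2-SVP, 14.1 kcal/mol at B3LYP-D3(BJ)/def2-TZVP; the shift is -4.1 kcal/mol. Among the 242 steps counted for this class, the shift has its median at -4.5 kcal/mol; -6.1 kcal/mol to -3.8 kcal/mol holds eight of ten; this step is among those counted and lies inside that span. For a further step in this class, take 4.5 kcal/mol off the value at B3LYP-D3(BJ)/def2-SVP, and the result estimates that step's reaction energy at B3LYP-D3(BJ)/def2-TZVP, with a margin of 1.6 kcal/mol, that span's farthest reach from its median; such a margin covers the move from one level to the other and says nothing of the error left at the second. On this step: 18.2 kcal/mol less 4.5 kcal/mol gives 13.7 kcal/mol, where B3LYP-D3(BJ)/def2-TZVP gives 14.1 kcal/mol, 0.4 kcal/mol away, inside the margin.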